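Two new bonds have to be made in `F[C:1]([CH:9]=[CH2:5])=[CH2:2].CC(=O)OC[CH:7]=[O:4]>>CC(=O)OC[C@@H:7]1[CH2:2][C:1](F)=[CH:9][CH2:5][O:4]1`: C2-C7 and C5-O4. In the same step C7-O4 drops to a single bond, C2-C1 drops to a single bond, C9-C5 drops to a single bond, and C1-C9 rises to a double bond. The fluorine stays on C1, the acetoxymethyl group stays on C7, and C7, C2, C1, C9, C5 and O4 make up a six-membered ring in the product.

The step drawn here, read from left to right, is a hetero-Diels-Alder reaction of a diene with a heterodienophile.

The transition state is exo, with its reacting atoms in a ring of six. How high is the barrier to this ring, and what exactly does that one figure stand for? Does the figure stay put when the kind of energy, the level of theory or the medium changes?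

To have a starting figure, take one convention: here the level is ωB97M-V/def2-TZVP//B3LYP-D3(BJ)/def2-SVP in the gas phase, energies are told in electronic energy and a barrier is measured from the separated molecules, save where something else is named. The two reactants face a 24.3 kcal/mol barrier at ωB97M-V/def2-TZVP//B3LYP-D3(BJ)/def2-SVP in the gas phase, in electronic energy, above the separated molecules.

Now the kinds of energy, one at a time. Count the zero-point energy and the same saddle point carries a 26.3 kcal/mol barrier at ωB97M-V/def2-TZVP//B3LYP-D3(BJ)/def2-SVP in the gas phase, in electronic energy with zero-point energy, above the separated molecules. Enthalpy gives a 25.4 kcal/mol barrier at ωB97M-V/def2-TZVP//B3LYP-D3(BJ)/def2-SVP in the gas phase, in enthalpy, above the separated molecules. Free energy brings a 39.1 kcal/mol barrier at ωB97M-V/def2-TZVP//B3LYP-D3(BJ)/def2-SVP in the gas phase, in free energy (harmonic, 1 atm), above the separated molecules. With the low modes handled after Grimme, the calculation arrives at a 40.0 kcal/mol barrier at ωB97M-V/def2-TZVP//B3LYP-D3(BJ)/def2-SVP in the gas phase, in free energy (low modes after Grimme, 1 atm), above the separated molecules.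

For dissolved molecules, the standard state of a free energy is the fixed reference concentration at which every species is taken to stand. On that footing the harmonic treatment gives a 37.2 kcal/mol barrier at ωB97M-V/def2-TZVP//B3LYP-D3(BJ)/def2-SVP in the gas phase, in free energy (harmonic, 1 M), above the separated molecules. The treatment after Grimme gives a 38.1 kcal/mol barrier at ωB97M-V/def2-TZVP//B3LYP-D3(BJ)/def2-SVP in the gas phase, in free energy (low modes after Grimme, 1 M), above the separated molecules.

What about the method itself, with the geometries left alone? With the saddle point and the minima on both sides kept as optimised at B3LYP-D3(BJ)/def2-SVP, the barrier in electronic energy above the separated molecules in the gas phase comes to 18.6 kcal/mol at B3LYP-D3(BJ)/def2-SVP, 17.4 kcal/mol at B3LYP-D3(BJ)/6-31G(d), 24.4 kcal/mol at M06-2X/def2-TZVP, 24.7 kcal/mol at ωB97X-D/def2-TZVP and 24.3 kcal/mol at ωB97M-V/def2-TZVP. Taken one at a time, set against B3LYP-D3(BJ)/def2-SVP, B3LYP-D3(BJ)/6-31G(d)//B3LYP-D3(BJ)/def2-SVP lowers the barrier, counted from the separated molecules, by 1.2 kcal/mol; both barriers are in electronic energy in the gas phase. Next in line, set against B3LYP-D3(BJ)/def2-SVP, M06-2X/def2-TZVP//B3LYP-D3(BJ)/def2-SVP raises the barrier, counted from the separated molecules, by 5.8 kcal/mol; both barriers are in electronic energy in the gas phase. Likewise, set against B3LYP-D3(BJ)/def2-SVP, ωB97X-D/def2-TZVP//B3LYP-D3(BJ)/def2-SVP raises the barrier, counted from the separated molecules, by 6.1 kcal/mol; both barriers are in electronic energy in the gas phase.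

Last comes the medium, the thing a chemist picks when choosing a solvent. With the first continuum treatment, the barrier, counted from the separated molecules, rises by 2.0 kcal/mol on the way from the gas phase into a conductor-like polarizable continuum model of acetonitrile, at B3LYP-D3(BJ)/def2-SVP, in electronic energy. With a second treatment of that solvent, the barrier, counted from the separated molecules, rises by 1.6 kcal/mol on the way from the gas phase into the SMD (solvation model based on density) continuum model of acetonitrile, at B3LYP-D3(BJ)/def2-SVP, in electronic energy. For the other solvent, the barrier, counted from the separated molecules, moves by 0.8 kcal/mol on the way from the gas phase into the SMD (solvation model based on density) continuum model of toluene, at B3LYP-D3(BJ)/def2-SVP, in electronic energy: the two values count as about the same.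

Where does the step lead once the ring is closed? The step ends with a reaction energy of -26.6 kcal/mol at ωB97M-V/def2-TZVP//B3LYP-D3(BJ)/def2-SVP in the gas phase, in electronic energy, between the minima at the two ends of the path. The calculation also has a reaction energy of -24.7 kcal/mol at B3LYP-D3(BJ)/def2-SVP in the gas phase, in electronic energy, between the minima at the two ends of the path.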